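`C[C@H:3]1[CH:2]=[C:1](c2cccc(F)c2)[CH2:4][C:7]1=[O:6]`

The reactant is a five-membered ring that carries a ketone. The carbonyl carbon C7, double-bonded to O6, has two ring neighbours. One is C3, a stereocentre that bears a methyl group and a hydrogen. The other is C4, a methylene. C3 is bonded to C2 and C4 to C1, and C1 and C2 share the ring double bond, so C7 stands across the ring from that double bond. C1 also carries a phenyl ring with a fluorine in the meta position, while C2 bears only a hydrogen.

Drawn with its labels, the step is `C[C@H:3]1[CH:2]=[C:1](c2cccc(F)c2)[CH2:4][C:7]1=[O:6]>>C/[CH:3]=[CH:2]/[C:1](c1cccc(F)c1)=[CH2:4].[C-:7]#[O+:6]`. As drawn, from left to right, this step is a cheletropic loss of carbon monoxide from a cyclic ketone to a diene.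

Two bonds break, C3-C7 and C4-C7, so C7 leaves the ring with O6 as carbon monoxide. In the drawn product C7 and O6 are joined by a triple bond, with a formal charge on each atom. What stays behind is an open chain of four carbons, C3, C2, C1 and C4, with the methyl group on C3 and the aryl group on C1. C3-C2 rises to a double bond, C1-C4 rises to a double bond, and C2-C1 drops to a single bond.

From these structures one would expect a single transition state with no intermediate. The forecaster reasoned that the two breaking bonds were not equivalent. Partial cleavage of C3-C7 should develop radical or cationic character at C3, which the methyl group and delocalization over C2 and C1 into the aryl ring should stabilize. The forecaster judged the primary centre at C4 less able to bear charge or spin. C3-C7 was therefore expected to lengthen first, and C4-C7 was expected to lag. On the height of the barrier, the forecaster argued that two sigma bonds would be stretched at once and that little of the new pi bonding would be in place at the saddle point. It expected the methyl and aryl groups to bring the barrier below that of the bare ring. The forecaster also reasoned that the reaction would be only modestly endothermic in electronic energy, so the transition state should sit roughly midway.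

The path itself comes next, taken from the reactant end. The level is B3LYP-D3(BJ)/def2-SVP in the gas phase and the energies are given in electronic energy, unless something else is named; a barrier is counted from the minimum at the reactant end of the path. By bond order is meant the Wiberg bond order in the IAO basis, by charge the IAO charge.

The two bonds to C7 are the place to look: 3% into the stretch of the path in which the bonds change, the electronic energy at B3LYP-D3(BJ)/def2-SVP in the gas phase stands at 20.7 kcal/mol above the minimum at the reactant end of the path; C3-C7 is 1.64 Å long (bond order 0.87), C4-C7 is 1.56 Å long (0.93).

The next thing to look at is the highest point of the climb. Where does the transition state lie? The transition state lies at 54% of the stretch of the path in which the bonds change. And what do the two bonds to C7 look like at that saddle point? 54% into the stretch of the path in which the bonds change, the electronic energy at B3LYP-D3(BJ)/def2-SVP in the gas phase stands at 52.9 kcal/mol above the minimum at the reactant end of the path; C3-C7 is 2.18 Å long (bond order 0.36), C4-C7 is 2.05 Å long (0.45).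

The climb to this saddle point comes out as a barrier in electronic energy above the minimum at the reactant end of the path at B3LYP-D3(BJ)/def2-SVP in the gas phase that comes to 52.9 kcal/mol. Next to it stands a barrier in electronic energy above the minimum at the reactant end of the path at ωB97M-V/def2-TZVP//B3LYP-D3(BJ)/def2-SVP in the gas phase that comes to 54.8 kcal/mol. The blind forecast of 42.0 kcal/mol for the barrier in electronic energy above the minimum at the reactant end of the path at B3LYP-D3(BJ)/def2-SVP in the gas phase lies 10.9 kcal/mol under the calculated value. As for the location of the saddle point, the blind forecast that the transition state would be central holds: judged by how far the bond changes have come, the transition state is central.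

The two bonds to C7 can also be taken one at a time. C3-C7 reaches half of its change at 46% of the stretch of the path in which the bonds change, and C4-C7 reaches half of its change at 51% of that stretch. On their sequence, the blind forecast that C3-C7 would change before C4-C7 along the path stays open: the calculation does not settle it.

Past the saddle point, the same two bonds remain the thing to watch: 75% into the stretch of the path in which the bonds change, the electronic energy at B3LYP-D3(BJ)/def2-SVP in the gas phase stands at 46.3 kcal/mol above the minimum at the reactant end of the path; C3-C7 is 2.41 Å long (bond order 0.14), C4-C7 is 2.34 Å long (0.17).

At 75% of that stretch the path is not yet at its end: the energy there lies 17.1 kcal/mol above the minimum at the product end of the path. The calculation gives a 29.2 kcal/mol reaction energy in electronic energy between the minima at the two ends of the path at B3LYP-D3(BJ)/def2-SVP in the gas phase. The blind forecast that the path would run in one stage holds: the path runs in one stage. This step's reaction energy is better taken from ωB97M-V/def2-TZVP, which on the same geometries gives +24.3 kcal/mol.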